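Start with the rings as drawn. Isopropoxy member: `CO[C:9]1=[C:3](OC(C)C)[CH2:4][S:7](=O)(=O)[CH2:1]1`. Trimethylsilyl member: `CO[C:9]1=[C:3]([Si](C)(C)C)[CH2:4][S:7](=O)(=O)[CH2:1]1`. Both are five-membered rings. S7 carries two oxygens and sits between the methylene carbons C1 and C4, and C3 and C9 share the ring double bond. C9 bears a methoxy group in both members. C3 bears the group that varies, isopropoxy in one and trimethylsilyl in the other.

The step as drawn, for the isopropoxy member: `CO[C:9]1=[C:3](OC(C)C)[CH2:4][S:7](=O)(=O)[CH2:1]1>>CO[C:9]([C:3](OC(C)C)=[CH2:4])=[CH2:1].O=[S:7]=O`. Two bonds break, C4-S7 and C1-S7, sulfur dioxide leaves and the ring opens to a diene. C3-C9 drops to a single bond while C4-C3 and C9-C1 rise to double bonds. The varied group stands on C3, which is no end of a breaking bond: it sits next to C4, and C9 lies between it and C1.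

Open questions for myself. What does changing that group do to the barrier? What happens at the transition state to C4-S7, the bond beside the group, and then to C1-S7?

Convention for the energies: unless something else is named, barriers are counted from the reactant at its lowest located minimum and given in electronic energy, in the gas phase, at ωB97M-V/def2-TZVP//B3LYP-D3(BJ)/def2-SVP. In the calculation, from the isopropoxy member to the trimethylsilyl member the barrier in electronic energy above the reactant at its lowest located minimum at ωB97M-V/def2-TZVP//B3LYP-D3(BJ)/def2-SVP in the gas phase goes down by 1.8 kcal/mol, from 32.4 kcal/mol to 30.6 kcal/mol.

On to the transition states, with one more convention: the bond orders are of Wiberg's kind, in the IAO basis and the charges are IAO charges, at B3LYP-D3(BJ)/def2-SVP. The group stands on C3, next to C4. The next bond to ask about is C4-S7. How far has it come? The share of its change in bond order that C4-S7 has made at the transition state of the isopropoxy member, 33%, is smaller than that at the transition state of the trimethylsilyl member, 58%. And the other bond, C1-S7? The share of its change in bond order that C1-S7 has made at the transition state of the isopropoxy member, 57%, is larger than that at the transition state of the trimethylsilyl member, 39%. Reading across the ring of one member, at the transition state of the isopropoxy member, C4-S7 is less advanced than C1-S7.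

Now the charges on the two methylene carbons. The charge on C4 at the transition state of the isopropoxy member, -0.42 e, is more negative than that at the transition state of the trimethylsilyl member, -0.28 e, and the charge on C1 at the transition state of the trimethylsilyl member, -0.43 e, is more negative than that at the transition state of the isopropoxy member, -0.33 e. Then the atom that both bonds share: the charge on S7 at the transition state of the isopropoxy member, 1.56 e, and that at the transition state of the trimethylsilyl member, 1.54 e, are about the same.

Where on the path do these saddle points stand? The transition state is central in both members.

Where does the step end? Counting to the separate products, the reaction energy in electronic energy between the separate, relaxed molecules of the two sides at ωB97M-V/def2-TZVP//B3LYP-D3(BJ)/def2-SVP in the gas phase for the isopropoxy member, 11.2 kcal/mol, is lower than that for the trimethylsilyl member, 17.2 kcal/mol.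

The pair has a second barrier figure too: the barrier in electronic energy above the reactant at its lowest located minimum at B3LYP-D3(BJ)/def2-SVP in the gas phase for the trimethylsilyl member, 16.4 kcal/mol, is lower than that for the isopropoxy member, 18.1 kcal/mol.

Does the share of change in C1-S7 at the transition state go along with the barrier in this pair?

In this pair the lower barrier in electronic energy above the reactant at its lowest located minimum at ωB97M-V/def2-TZVP//B3LYP-D3(BJ)/def2-SVP in the gas phase goes with the smaller share of its change in bond order that C1-S7 has made at the transition state.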